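Start with the drawing, and read off with me which groups sit on the reacting atoms: `[CH:1]#[N+:6][CH2-:4].COC(=O)c1ccc([C:7]#[C:5]C)cc1>>COC(=O)c1ccc([C:7]2=[C:5](C)[CH2:4][N:6]=[CH:1]2)cc1`. In the left partner you have a chain of three atoms. C1 carries one hydrogen, N6 stands in the middle with a formal positive charge, and C4 is a methylene end with a formal negative charge. In the other partner a triple bond joins C5 and C7. C5 carries a methyl group; C7 carries a benzene ring, and that ring has an ester group at the position opposite.

As drawn, from left to right, this step is a 1,3-dipolar cycloaddition of a nitrile ylide to an alkyne.

Now read the right side of the drawing. Two new bonds form, C1-C7 and C4-C5. The product as drawn holds a five-membered ring. You will find C7 still bearing the ring with the ester group and C5 still bearing the methyl group. C4 is now a methylene group between N6 and C5, and C1 keeps its hydrogen, with a double bond drawn to N6. C7-C5 is drawn as a triple bond on the left and as a double bond on the right. The formal charges of the left side are gone.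

Two conventions for what comes. For the energies, barriers are counted from the complex of the two partners; unless something else is named they are given in electronic energy, in the gas phase, at B3LYP-D3(BJ)/def2-SVP. By bond order is meant the Wiberg bond order in the IAO basis.

Now go along the path from the reactant end, and keep your eye on the atom pairs C1, C7 and C4, C5: at 25% of the stretch of the path in which the bonds change the electronic energy at B3LYP-D3(BJ)/def2-SVP in the gas phase is 14.1 kcal/mol above the complex of the two partners, with C1-C7 at 2.53 Å (bond order 0.17), C4-C5 at 2.39 Å (0.23).

Where does the transition state lie? The transition state lies at 26% of the stretch of the path in which the bonds change. How high is the barrier there? The calculation gives a 14.1 kcal/mol barrier in electronic energy above the complex of the two partners at B3LYP-D3(BJ)/def2-SVP in the gas phase. Beside it stands a 15.2 kcal/mol barrier in electronic energy above the complex of the two partners at ωB97M-V/def2-TZVP//B3LYP-D3(BJ)/def2-SVP in the gas phase. How far have the two forming bonds come at that transition state? The two forming bonds have made 20% of their change in bond order at the transition state, on average: by that measure (under 40% early, over 60% late) it is early; where it lies on the way, in per cent of the stretch, is another measure. Along the path the bonds change in one stage.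

Look once more at C1-C7 and C4-C5, in the stretch you have followed: at 97% of the stretch of the path in which the bonds change the electronic energy at B3LYP-D3(BJ)/def2-SVP in the gas phase is 63.2 kcal/mol below the complex of the two partners, with C1-C7 at 1.64 Å (bond order 0.98), C4-C5 at 1.57 Å (0.98).

The point at 97% of that stretch is not the path's end: its energy stands 20.7 kcal/mol above the minimum at the product end of the path. The step has a -83.9 kcal/mol reaction energy in electronic energy between the minima at the two ends of the path at B3LYP-D3(BJ)/def2-SVP in the gas phase.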